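`CS(=O)(=O)[N:8]=[N+:1]=[N-:3].Brc1ccc([C:6]#[CH:4])cc1>>CS(=O)(=O)[n:8]1[n:1][n:3][cH:4][c:6]1-c1ccc(Br)cc1`

`C=C[N:8]=[N+:1]=[N-:3].Brc1ccc([C:6]#[CH:4])cc1>>C=C[n:8]1[n:1][n:3][cH:4][c:6]1-c1ccc(Br)cc1`

Read from left to right, both reactions drawn here are of one class: each is a 1,3-dipolar cycloaddition of an azide to an alkyne.

Same in both, the methylsulfonyl member and the vinyl member alike: the alkyne, and the way it meets the azide. The alkyne is a terminal one. C4 is its end carbon and carries a hydrogen; C6 is the inner carbon and carries a benzene ring with a bromine para to the triple bond. That ring takes part in no bond change as drawn.

The azide is a chain of three nitrogens, N8, N1 and N3, drawn with a formal plus on the central N1 and a formal minus on the terminal N3. N8 is the one with the substituent. Two bonds form: N8-C6 and N3-C4. The two ends of the azide chain close onto the two alkyne carbons, N8 onto the aryl-bearing carbon and N3 onto the carbon with the hydrogen. Nothing is drawn as breaking. C6-C4 stops being a triple bond, N1-N3 stops being part of the azide chain, and both stay on as ring bonds.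

The one change is the group on N8, an atom that itself takes on a new bond, so the group sits directly on a reacting atom. In the methylsulfonyl member it is bound through sulfur, and that sulfur carries two oxygens and a methyl. In the vinyl member it is bound through one carbon of a two-carbon alkene unit with a methylene end.

Each product is a triazole, a five-membered ring of three nitrogens and two carbons. Going round it: N8, N1, N3, C4, C6. The group stays on N8, right next to C6 with its bromophenyl ring, and C4 keeps its hydrogen.

Every barrier below is an electronic energy in the gas phase; no lower barrier is named where the two lie within 1.0 kcal/mol; no structure is optimised anew for either level: the geometries are those of B3LYP-D3(BJ)/def2-SVP; either member's barrier starts from the separated molecules.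

The methylsulfonyl member's barrier stands at 12.3 kcal/mol and the vinyl member's at 13.5 kcal/mol at B3LYP-D3(BJ)/def2-SVP; between the two lies a gap of 1.2 kcal/mol, the methylsulfonyl member being the lower.

For the methylsulfonyl member the barrier at ωB97M-V/def2-TZVP is 20.3 kcal/mol, for the vinyl member it is 19.9 kcal/mol; the gap, 0.4 kcal/mol, is too close to call.

Going from B3LYP-D3(BJ)/def2-SVP to ωB97M-V/def2-TZVP, the barrier of the methylsulfonyl member moves by +8.0 kcal/mol, that of the vinyl member by +6.4 kcal/mol; the gap between the two, counted as the vinyl member's barrier less the methylsulfonyl member's, changes from +1.2 kcal/mol to -0.4 kcal/mol, by 1.6 kcal/mol.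

With 420 pairs of 327 reactions of this class counted, a barrier's move has a median size of 6.0 kcal/mol, a gap's move one of 0.4 kcal/mol, and eight of ten gaps move by no more than 0.7 kcal/mol; the order that is called at B3LYP-D3(BJ)/def2-SVP, in 226 pairs, stands at ωB97M-V/def2-TZVP in 192, is turned round in 1 and is too close to call in 33; the count takes in this pair too.

As for a further pair of this class, the estimate of the gap at ωB97M-V/def2-TZVP is the gap at B3LYP-D3(BJ)/def2-SVP, to within 0.7 kcal/mol in eight cases of ten; the barriers themselves move at least twice as far: 6.0 kcal/mol in the median against 0.4 kcal/mol; how true either level is lies outside these numbers.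

This pair's own move of the gap, 1.6 kcal/mol, lies beyond the 0.7 kcal/mol that covers eight cases of ten; the methylsulfonyl member has the lower barrier at B3LYP-D3(BJ)/def2-SVP; at ωB97M-V/def2-TZVP the two are too close to call.

How often such an estimate holds was counted on some computed cases of the class; for further cases it may hold less often.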